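Here is your structure: `C[C@@H]1CN(C(=O)c2ccccc2)CCN1C(=O)C(=O)c1c[nH:6][c:3]2c1nc[cH:4][c:2]2-[c:5]1[c:1]([CH3:7])on[c:8]1[CH3:9]`. Start at the far end, at the benzene ring. Its carbonyl group sits on a nitrogen of the piperazine ring, and that ring carries a methyl group beside its other nitrogen. From that other nitrogen a pair of adjoining carbonyl groups runs into the pyrrole ring of the azaindole, the five-membered half of the fused system, with H6 on its nitrogen. The six-membered half is a pyridine ring holding C3, C2 and C4, and C2 is bonded to C5 of the isoxazole. That bond, C5-C2, is the moving part. What sort of motion is it? The motion is a biaryl-type turn through the plane. And what flanks the bond? Of the four atoms beside the axis, C1 bears a methyl group, C8 bears a methyl group, C4 bears a hydrogen and C3 belongs to a fused ring. Where do the numbers come from? OrbMol v2 (a neural network potential) yielded both geometries and energies.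

The forecaster had only the drawing and the motion to go on, and it noticed methyls on both sides of C5, facing the small hydrogen H4 on one edge and the fused pyrrole nitrogen with H6 on the other. In the flat form it pictured the methyl on C8 pressing against H4, and it judged the methyl on C1 against the nitrogen and H6 the harder contact, although the five-membered ring bent that hydrogen somewhat away. It reasoned that the isoxazole splayed its substituents outward, which put each methyl farther from the partner ring than on a benzene ring and promised a clearly lower barrier than for a comparable dimethylbiphenyl. It allowed a small offset from conjugation in the flat form and some relief from bond stretching and ring bending, yet it held that simultaneous methyl contacts still cost real energy. It settled on a middling barrier, low enough for rapid rotation. For the start it pictured rings strongly twisted but short of perpendicular, held there by residual conjugation and the splayed methyls, and it gave the distant oxalyl amide part almost no response.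

Now for the calculation. How do the rings travel? The angle between the two ring planes moves from about 50° through 2° at the saddle to about 55°. On the twist at the start the forecaster gave 62°, which is about 12° too wide. Who meets whom on the way through? At the saddle point C8 faces C4 and C1 faces C3, and at the transition state the dihedral angle C8-C5-C2-C3 comes to -178°. Which contacts count? Where C8 passes C4, H9···H4 closes to 2.05 Å at the saddle. On the edge where C1 faces C3, the closest contact at the transition state is H7···H6 at 1.89 Å. And the framework around the bond? Before the turn C5-C2 is 1.47 Å, at the saddle point 1.48 Å, after the turn 1.47 Å, and the angle C8-C5-C2 reads 126° at the transition state, against 127° before the turn and 128° after the turn. The potential was trained to match ωB97M-V/def2-TZVPD. What does the turn cost?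

Gas-phase electronic energy is meant, measured from the first minimum. The answer is a 9.6 kcal/mol barrier. A single initial conformer lies behind the barrier. The end lies 1.1 kcal/mol above the start, which leaves a return barrier of 8.5 kcal/mol. For the barrier the forecast came to 11.0 kcal/mol, 1.4 kcal/mol too high. A second flat form, C8 beside C3, was left out.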